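`[CH:1]#[N+:9][NH-:2].CC(=O)[C:6](C)=[CH2:7]`

The forecaster thought first of a cycloaddition in which a three-atom unit closes onto a carbon-carbon double bond in a single event. The forecaster reasoned that the ketone would stay conjugated with the double bond and would pull electron density out of it. C7 was therefore expected to be the electron-poor end of the alkene. The forecaster judged that the carbon end of the three-atom unit would be its nucleophilic end. From this it reasoned that the contact at C7 should be the shorter one, and that the contact at C6 should be the longer one. For the barrier, the forecaster argued that the frontier orbitals of the two molecules should lie close together, so the climb was expected to be low. The forecaster thought the acetyl group would lower it further, while the methyl group on C6 was expected to add a penalty. The forecaster assumed that trading pi bonds for two sigma bonds would release a great deal of energy. It reasoned that the saddle point should therefore come early, with both forming bonds still long.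

What has to be settled before any of this is tested? The names of the molecules come before anything else: partner A is `[CH:1]#[N+:9][NH-:2]`, which bears C1, N2 and N9, and partner B is `[CH2:7]=[C:6](C)C(C)=O`, which bears C6 and C7. As drawn, C1-C7 forms and N2-C6 forms, and the product is a ring of five atoms that carries the acetyl and methyl groups on C6. The reaction with its labels is `[CH:1]#[N+:9][NH-:2].CC(=O)[C:6](C)=[CH2:7]>>CC(=O)[C@@:6]1(C)[NH:2][N:9]=[CH:1][CH2:7]1`.

How long is the carbon-carbon contact where the energy peaks? The optimised structure has a C1-C7 distance of 2.23 Å at the transition state, and the same contact ends as a C1-C7 distance of 1.51 Å at the product end of the path. The blind forecast of 2.20 Å for C1-C7 at the transition state came out 0.03 Å too short, which counts as a hit. What of the nitrogen end? There the saddle point shows an N2-C6 distance of 2.60 Å, against an N2-C6 distance of 1.49 Å at the product end of the path. On this second contact, the blind forecast of 2.50 Å for N2-C6 at the transition state came out 0.10 Å too short, which counts as a hit.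

Distances alone do not say how much bonding exists, so a definition is needed: the bond orders are of Wiberg's kind, in the IAO basis and the charges are IAO charges, at B3LYP-D3(BJ)/def2-SVP. With that fixed, C1-C7 has covered 28% of the way to its product bond order at the transition state, and N2-C6 has covered 15% of the way to its product bond order. As a single figure, on average the two forming bonds stand at 22% of their change in bond order. The bonds inside the two molecules can be asked the same question, and the computed structure has C7-C6 with a bond order of 1.60 and C1-N9 with a bond order of 2.15. Where along the path does that place the saddle point? The blind forecast that the transition state would be early holds: the saddle point is early.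

Which way do the electrons move? In orbital terms, the gap from the HOMO of partner A to the LUMO of partner B at B3LYP-D3(BJ)/def2-SVP, 5.0 eV, is smaller than the gap from the HOMO of partner B to the LUMO of partner A at B3LYP-D3(BJ)/def2-SVP, 6.2 eV. In terms of charge, partner A has given up 0.09 e of charge at the transition state.

How high is the climb? A convention has to stand before any energy: barriers are counted from the separated molecules; unless something else is named they are given in electronic energy, in the gas phase, at ωB97X-D/def2-TZVP//B3LYP-D3(BJ)/def2-SVP. What does bending each molecule cost, and what does their contact return? At the level of the geometry, the 8.5 kcal/mol of electronic energy to distort partner A, the 4.6 kcal/mol of electronic energy to distort partner B and the electronic interaction energy of -13.0 kcal/mol between them add up to the barrier of 0.1 kcal/mol in electronic energy above the separated molecules at B3LYP-D3(BJ)/def2-SVP in the gas phase. The end of the path must be known too, and the calculation finds a -64.3 kcal/mol reaction energy in electronic energy between the separate, relaxed molecules of the two sides at ωB97X-D/def2-TZVP//B3LYP-D3(BJ)/def2-SVP in the gas phase. For the climb itself the result is a barrier of 5.8 kcal/mol in electronic energy above the separated molecules at ωB97X-D/def2-TZVP//B3LYP-D3(BJ)/def2-SVP in the gas phase. The blind forecast of 12.0 kcal/mol for the barrier in electronic energy above the separated molecules at ωB97X-D/def2-TZVP//B3LYP-D3(BJ)/def2-SVP in the gas phase came out 6.2 kcal/mol too high.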